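As drawn, the reactant `C#C[C@@H]1[CH2:3][N:4]1C` is a three-membered ring of one nitrogen and two carbons. N4 bears a methyl group and has no hydrogen of its own. C3, its direct neighbour in the ring, is a methylene carbon, and H3 is one of the hydrogens on it. The second ring carbon, the stereocentre, carries the ethynyl group, which therefore stands one atom away from C3 and is bonded to neither reacting atom. In the product `C#C[C@@H]1[CH-:3][NH+:4]1C` the ring, the methyl group and the ethynyl group are all retained. What differs is the place of H3 and the formal charges: N4 is now positive and C3 negative. Two bonds are involved. C3-H3 breaks and N4-H3 forms, and the three reacting atoms make up a ring of three atoms at the transition state. The labelled equation is `C#C[C@H]1[N:4](C)[CH2:3]1>>C#C[C@H]1[NH+:4](C)[CH-:3]1`.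

From the structures alone a forecaster tried to anticipate the course of this shift. The forecaster reasoned that opposite charges on adjacent atoms would be costly with no surrounding medium to help. It reasoned that the ethynyl group could not delocalise the negative charge on C3 from its position on the other ring carbon. The product was therefore expected to lie high above the reactant. The forecaster pictured H3 bridging the short ring bond with poor overlap to both partners, and it expected this to add a penalty of its own to the barrier. A product of that kind should pull the transition state toward the ylide side of the path. The forecaster thought that the loss of the bond to carbon would run ahead of the making of the bond to nitrogen. It expected a single event through one transition state, with no intermediate.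

To follow the path, conventions are needed: the level is B3LYP-D3(BJ)/def2-SVP in the gas phase and the energies are given in electronic energy, unless something else is named; a barrier is counted from the minimum at the reactant end of the path. In addition, bond orders are Wiberg bond orders in the IAO basis and charges are IAO charges.

The place to look on the reactant side is H3, still attached to C3 while standing within reach of N4: 24% into the stretch of the path in which the bonds change, the electronic energy at B3LYP-D3(BJ)/def2-SVP in the gas phase stands at 59.3 kcal/mol above the minimum at the reactant end of the path; N4-H3 is 1.42 Å long (bond order 0.18), C3-H3 is 1.18 Å long (0.74).

What to look at next is the top of the profile and the position of H3 between its two partners there. According to the calculation, 55% into that stretch the energy stands at 69.7 kcal/mol; N4-H3 is 1.15 Å long (bond order 0.54), C3-H3 is 1.41 Å long (0.35). This point is the saddle point itself, for the transition state comes at 55% of the stretch of the path in which the bonds change.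

How high is the climb? The calculation gives a barrier of 69.7 kcal/mol in electronic energy above the minimum at the reactant end of the path at B3LYP-D3(BJ)/def2-SVP in the gas phase. A single-point energy on the same geometries gives a barrier of 68.5 kcal/mol in electronic energy above the minimum at the reactant end of the path at ωB97M-V/def2-TZVP//B3LYP-D3(BJ)/def2-SVP in the gas phase. Against these values, the blind forecast of 65.0 kcal/mol for the barrier in electronic energy above the minimum at the reactant end of the path at B3LYP-D3(BJ)/def2-SVP in the gas phase came out 4.7 kcal/mol too low.

Where on the path does the saddle point fall, judged by the bonds? Here the blind forecast that the transition state would be late holds: judged by how far the bond changes have come, the transition state is late.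

Does the hydrogen leave carbon and reach nitrogen in separate phases? On the form of the path, the forecast that the path would run in one stage holds: along the path the bonds change in one stage.

There remains the sequence of the two bond changes. The calculation finds that C3-H3 is half changed at 45% of the stretch of the path in which the bonds change, and that N4-H3 is half changed at 47% of that stretch. On the sequence, the blind forecast that C3-H3 would change before N4-H3 along the path stays open: the calculation does not settle it.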